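Which bonds have to be made and which broken in `c1ccc([C:6]#[N+:9][S-:5])cc1.C/[CH:8]=[CH:7]\c1ccco1>>C[C@H:8]1[S:5][N:9]=[C:6](c2ccccc2)[C@H:7]1c1ccco1`? The step drawn here, read from left to right, is a 1,3-dipolar cycloaddition of a nitrile sulfide to an alkene. Two bonds form, C6-C7 and S5-C8, and you will find no bond that breaks outright. What are the two molecules that these bonds join? Take the left-hand one, `[S-:5][N+:9]#[C:6]c1ccccc1`, and read its chain of three atoms: C6, N9, S5. You see a triple bond between C6 and N9, a formal positive charge on N9 and a formal negative charge on S5, and a phenyl group on C6. Now take its partner, `C/[CH:8]=[CH:7]\c1ccco1`. C7 is bonded to the furan ring at the carbon next to the ring oxygen, and C8 bears a methyl group. C7 and C8 each carry one hydrogen, and the double bond between them is drawn with the methyl and furyl groups cis. What becomes of the multiple bonds? C7-C8 drops to a single bond, and C6-N9 is drawn triple on the left and double on the right. What do you have at the end? The product, `C[C@H:8]1[S:5][N:9]=[C:6](c2ccccc2)[C@H:7]1c1ccco1`, is a five-membered ring of S5, N9, C6, C7 and C8, and the formal charges on S5 and N9 are gone. C7 and C8 are drawn as stereocentres, C7 with the furyl group and C8 with the methyl group. Barriers are told in electronic energy, at B3LYP-D3(BJ)/def2-SVP; as its zero a barrier has the separated molecules; the structures are the gas-phase ones throughout, and a solvent model is laid on them in single-point calculations. For this step a barrier of 6.8 kcal/mol in the gas phase stands beside one of 8.2 kcal/mol in a conductor-like polarizable continuum model of toluene: a change of +1.4 kcal/mol. Looking at all 570 counted steps of this class, the shift of the barrier has +1.4 kcal/mol as its median and +0.9 kcal/mol to +2.3 kcal/mol as the span of eight in ten; this step is one of the counted; it lies within that span. For a further step that belongs to this class, add 1.4 kcal/mol to its barrier in the gas phase to estimate the one in the conductor-like model of toluene; the margin on that is 0.9 kcal/mol, the span's greatest distance from the median; the margin speaks of the shift alone and leaves open whether the continuum model is right; more than half of the median shift is margin here (0.9 kcal/mol of 1.4 kcal/mol): the direction carries to a further step, the size much less so. For the step at hand, 6.8 kcal/mol plus 1.4 kcal/mol gives 8.2 kcal/mol, the very value computed in the conductor-like model of toluene, to the tenth; without the 1.4 kcal/mol of the rule the gap is 1.4 kcal/mol.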